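Which bonds have to be made and broken in `C[C:3]#[N+:2][CH2-:8].C[C:1]#[C:9]c1ccc(C#N)cc1>>C[C:3]1=[N:2][CH2:8][C:1](C)=[C:9]1c1ccc(C#N)cc1`, and how far does its barrier depend on the way it is calculated?

As drawn, from left to right, this step is a 1,3-dipolar cycloaddition of a nitrile ylide to an alkyne. Two bonds have to be made, C3-C9 and C8-C1, and no bond is broken outright. To see where they go, take each partner in turn. The ylide, `[CH2-:8][N+:2]#[C:3]C`, is a chain of three heavy atoms: C3, N2 and C8. C3 carries a methyl group and is joined by a triple bond to N2, which bears the formal positive charge. N2 is also bound to C8, a methylene end with two hydrogens and the formal negative charge. The alkyne, `C[C:1]#[C:9]c1ccc(C#N)cc1`, has its triple bond between C1 and C9. C1 carries a methyl group, and C9 carries a benzene ring with a cyano group at the para position. Now pair the ends as drawn: C3 takes C9, the carbon with the aryl ring, and C8 takes C1, the carbon with the methyl group. C9-C1 drops to a double bond, and the carbon-nitrogen triple bond of the ylide appears as a double bond in the product. That product, `C[C:3]1=[N:2][CH2:8][C:1](C)=[C:9]1c1ccc(C#N)cc1`, has a new five-membered ring made of C3, N2, C8, C1 and C9, and it carries no formal charges.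

The geometries come from B3LYP-D3(BJ)/def2-SVP; the barriers, electronic energies in the gas phase, count from the complex of the two partners. This step's barrier is 11.8 kcal/mol at B3LYP/def2-SVP and 10.7 kcal/mol at B3LYP-D3(BJ)/def2-SVP: it moves by -1.1 kcal/mol. For that change the class's median is -1.7 kcal/mol over 42 steps computed alike; eight of ten lie between -2.8 kcal/mol and -0.5 kcal/mol; this step lies inside that span. The rule to carry over to a next step of this class computed alike: barrier at B3LYP/def2-SVP plus the class's median gives the barrier at B3LYP-D3(BJ)/def2-SVP, within 1.2 kcal/mol for eight of ten or more of the steps counted. Left as it stands, this step's 11.8 kcal/mol at B3LYP/def2-SVP lies 1.1 kcal/mol from its barrier at B3LYP-D3(BJ)/def2-SVP; once the median is added the distance is 0.6 kcal/mol (the sum: 10.1 kcal/mol): within the allowance. This step is one of the 42 steps counted.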